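Student: If a calculation hands me a barrier for this rearrangement, how do I turn it into a time?

Start with the structure, `[H]/N=C/[C:2](N)([C:5]#C)[C-:8]=[NH2+:4]`. C2 carries four groups: an amino group, an imine arm, the alkyne carbon C5, and C8. C8 is drawn with a negative charge and a double bond to N4, which bears the positive charge. In the product `[H]/N=C/[C:2](N)=[C:8](/[C:5]#C)[NH2:4]` the alkyne sits on C8. C8-C5 forms and C2-C5 breaks, C8-C2 rises to a double bond, and C8-N4 drops to a single bond. The alkyne moves across one bond, and the reacting atoms C2, C5 and C8 form a ring of three atoms at the transition state. How high is that pass, and how long does a molecule wait in front of it?

A word on bookkeeping: barriers are counted from the minimum at the reactant end of the path; unless something else is named they are given in free energy (low modes after Grimme, 1 M), in the gas phase, at ωB97M-V/def2-TZVP//B3LYP-D3(BJ)/def2-SVP. For the shift of the alkyne the computed path shows a 29.5 kcal/mol barrier in free energy (low modes after Grimme, 1 M) above the minimum at the reactant end of the path at ωB97M-V/def2-TZVP//B3LYP-D3(BJ)/def2-SVP in the gas phase.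

Now the two quantities. A rate constant here is what transition state theory gives for such a barrier at one temperature, for the gas phase. A half-life is the time after which half of the starting molecules are left at that rate constant.

Transition state theory turns the barrier into an Eyring rate constant of 1.5 x 10^-9 s-1 at 298.15 K (25 °C), from the free energy (low modes after Grimme, 1 M) barrier carried to that temperature. This yields a half-life of 14.7 y at 298.15 K (25 °C), from the free energy (low modes after Grimme, 1 M) barrier carried to that temperature. Such a time is counted in years. At the other temperature the result is an Eyring rate constant of 2.5 x 10^-4 s-1 at 393 K (120 °C), from the free energy (low modes after Grimme, 1 M) barrier carried to that temperature, which corresponds to a half-life of 45.6 min at 393 K (120 °C), from the free energy (low modes after Grimme, 1 M) barrier carried to that temperature. That is a time within a working day.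

Read all four numbers with this caution. None of these times is sharper than the barrier behind it, and a barrier at this level may be off by 3 to 5 kcal/mol, which at room temperature is a factor of about 160 to 4,600 in rate.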